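The ring of atoms in which the bonds change has six members at the saddle point of this step, `N#CC[C@@H:8]([C:9]#[CH:2])[O:3][CH:5]=[CH2:7]>>N#CC[CH:8]=[C:9]=[CH:2][CH2:7][CH:5]=[O:3]`: C7, C5, O3, C8, C9 and C2.

What does the reactant, `[CH:2]#[C:9][C@H:8](CC#N)[O:3][CH:5]=[CH2:7]`, bring to that ring? C8 bears four different partners: a hydrogen, the cyanomethyl group, O3 and the alkyne carbon C9. The alkyne ends in C2, which carries a hydrogen. O3 joins C8 to C5, the inner carbon of a vinyl group, and the methylene end of that vinyl group is C7.

Which bonds are made and broken outright? One bond forms and one breaks. C7-C2 forms, joining the methylene end of the vinyl group to the end of the alkyne. O3-C8 breaks, and the oxygen stays with C5 alone.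

What happens to the other four bonds of the ring? C5-O3 rises to a double bond. C7-C5 drops to a single bond. C8-C9 rises to a double bond. C9-C2, a triple bond as drawn, drops to a double bond. Each of the six ring atoms thus has a changed bond to both of its neighbours, and no hydrogen moves from one atom to another.

What stands at the far end of the step? The product, `N#CC[CH:8]=[C:9]=[CH:2][CH2:7][CH:5]=[O:3]`, is an open chain and an isomer of the reactant. C8, C9 and C2 now make up an allene, with C9 between the other two. C7 is a methylene group linking the allene to C5, and C5 with O3 is an aldehyde. The cyanomethyl group is still on C8.

How high is the barrier between these two structures?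

No structure was relaxed in a solvent: each number there rests on single points at the gas-phase geometries and is set against the gas phase; energies are electronic, at B3LYP-D3(BJ)/def2-SVP, the barrier counted from the minimum at the reactant end of the path; 0.5 kcal/mol or less counts as about the same.

The calculation gives this step a barrier of 21.4 kcal/mol in the gas phase.

In the conductor-like model acetonitrile raises the barrier by 0.5 kcal/mol and toluene raises it by 0.3 kcal/mol: both count as about the same as in the gas phase.

In SMD acetonitrile lowers the barrier by 0.1 kcal/mol and toluene lowers it by 0.7 kcal/mol: the first counts as about the same as in the gas phase.

Between the conductor-like model and SMD the barrier differs most for toluene: by 1.0 kcal/mol, SMD's being the lower.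

Charges are IAO charges.

The labelled atoms are C7 and C5 of the vinyl group, O3, C8 and the alkyne carbons C9 and C2, and at them C7-C2 forms, O3-C8 breaks, C5-O3 and C8-C9 rise to double bonds, C7-C5 drops to a single bond and C9-C2 drops to a double bond.

At the transition state the labelled atoms bear about as much charge, signs aside, as at the reactant end of the path.

Of every 100 steps computed alike whose labelled atoms bear about as much charge, signs aside, at the transition state, acetonitrile in the conductor-like model lowers the barrier in 51, leaves it about the same in 33 and raises it in 16: this step is one of the 33 with about the same barrier; in SMD acetonitrile leaves this step's barrier about the same.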